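I start with what is drawn. The starting material is the ether `CC[O:2][CH:8](C)[CH3:1]`. Its oxygen O2 carries an ethyl group on one side and the carbon C8 on the other. C8 is the branch point: besides O2 it holds a plain methyl group, the methyl group C1 and the single hydrogen H8. Everything that happens in this step happens in that corner of the molecule, and no bond to the ethyl group changes.

The labelled reaction is `CC[O:2][CH:8](C)[CH3:1]>>CC[O+:2]=[C-:8]C.[CH4:1]`. Two bonds break at C8: C8-C1 and C8-H8. One new bond forms: C1-H8. The methyl group and the hydrogen leave C8 as one molecule of methane, `C`. What remains is `C[C-:8]=[O+:2]CC`. C8 holds only O2 and the plain methyl group there. O2-C8 rises to a double bond in the drawing, with a plus charge on O2 and a minus charge on C8.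

From these structures alone one would expect a hard step. The forecaster reasoned that the reverse insertion into a carbon-hydrogen bond of methane would be strongly downhill. The forward step should then be steeply uphill, and its transition state should look close to the products. The forecaster expected a late transition state for that reason.

The groups on C8 would also count toward the height of the barrier. The lone pair on O2 should feed C8 as the methyl group departs, and the plain methyl group should give some support. The forecaster argued that this help would not make the step easy, because a carbon-carbon bond and a carbon-hydrogen bond would be given up for one new carbon-hydrogen bond. The forecaster judged the barrier from this balance.

The sequence of events was a separate matter. The forecaster reasoned that C8-C1 would stretch first because it thought this bond the weakest and longest. The methyl group C1 should drift away while H8 stayed on C8. H8 should swing across to C1 only once C1 was well separated. The forecaster pictured a path in two stages through a single late transition state.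

Now for the path itself. Barriers are counted from the minimum at the reactant end of the path; unless something else is named they are given in electronic energy, in the gas phase, at B3LYP-D3(BJ)/def2-SVP. By bond order is meant the Wiberg bond order in the IAO basis.

On the climb, the atoms to look at are H8 and C1, and in the calculation 27% into the stretch of the path in which the bonds change, the electronic energy at B3LYP-D3(BJ)/def2-SVP in the gas phase stands at 74.1 kcal/mol above the minimum at the reactant end of the path; C1-H8 is 1.82 Å long (bond order 0.06), C8-H8 is 1.10 Å long (0.87), C8-C1 is 2.27 Å long (0.72).

Where does the top of the path lie? The transition state lies at 41% of the stretch of the path in which the bonds change. At that point the calculation finds a barrier in electronic energy above the minimum at the reactant end of the path at B3LYP-D3(BJ)/def2-SVP in the gas phase that comes to 81.8 kcal/mol. Beside it stands a barrier in electronic energy above the minimum at the reactant end of the path at ωB97M-V/def2-TZVP//B3LYP-D3(BJ)/def2-SVP in the gas phase that comes to 86.4 kcal/mol. On the height of the step, the blind forecast of 87.0 kcal/mol for the barrier in electronic energy above the minimum at the reactant end of the path at B3LYP-D3(BJ)/def2-SVP in the gas phase lies 5.2 kcal/mol over the calculated value. The blind forecast that the transition state would be late does not hold: judged by how far the bond changes have come, the transition state is early.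

Do the three bonds around H8 change together or one after the other? C8-C1 reaches half of its change at 43% of the stretch of the path in which the bonds change; C8-H8 reaches half of its change at 47% of that stretch; C1-H8 reaches half of its change at 47% of that stretch. At the transition state, C8-C1 is further along than C1-H8. Turning to the sequence, the blind forecast that C8-C1 would change before C8-H8 along the path stays open: the calculation does not settle it. The forecast that the path would run in two stages does not hold: the path runs in one stage.

One more stop is worth making on the other side of the top, to see where H8 sits between the two carbons. There, 76% into the stretch of the path in which the bonds change, the electronic energy at B3LYP-D3(BJ)/def2-SVP in the gas phase stands at 68.1 kcal/mol above the minimum at the reactant end of the path; C1-H8 is 1.11 Å long (bond order 0.84), C8-H8 is 1.73 Å long (0.13), C8-C1 is 2.58 Å long (0.12).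

The point at 76% of that stretch is not the path's end: its energy stands 8.6 kcal/mol above the minimum at the product end of the path. The whole step comes out with a 59.5 kcal/mol reaction energy in electronic energy between the minima at the two ends of the path at B3LYP-D3(BJ)/def2-SVP in the gas phase.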